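`COc1ccc([C:6](COc2ccccc2Br)=[O:5])c(OC)c1.[FeH2:7]<-1<-2(<-[C-]#[O+])<-[P:2](CC[NH:1]1CC[P]2(C(C)C)C(C)C)(C(C)C)C(C)C`

The organic partner, an aryl ketone, is drawn apart from the iron complex, with no bond to the metal fragment; its carbonyl carbon C6, double-bonded to O5, carries a dimethoxyphenyl ring and a bromophenoxymethyl group.

`COc1ccc([C:6](COc2ccccc2Br)=[O:5])c(OC)c1.[FeH2:7]<-1<-2(<-[C-]#[O+])<-[P:2](CC[NH:1]1CC[P]2(C(C)C)C(C)C)(C(C)C)C(C)C>>COc1ccc([C@H:6](COc2ccccc2Br)[O-:5])c(OC)c1.[FeH+:7]<-1<-2(<-[C-]#[O+])<-[P:2](C(C)C)(C(C)C)CC[NH:1]1CC[P]2(C(C)C)C(C)C`

The source of coordinates and energies is OrbMol v2, a neural network potential. The two molecules make up a single complex at the start. At the start Fe7 carries carbon monoxide and an amine pincer with two diisopropylphosphino arms. Ethylene bridges link N1 to P2 and to the other phosphorus of the pincer, and Fe7 also carries the hydrogens H7a and H7b, while H1 sits on N1. All three points were computed as singlets.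

As drawn, the step is a hydride transfer from iron to a carbonyl carbon, which gives an ion pair. By the drawing, C6-H7b forms while Fe7-H7b breaks. H7a stays on Fe7 in both drawings, and H1 stays on N1. The end drawing places a negative charge on O5 and a positive charge on Fe7.

The drawing leaves several matters open. How far has H7b travelled from Fe7 towards C6 in the transition state? Has O5 already met H1 there, and does N1 keep its hold on H1? How far has the C6-O5 bond stretched, and what do the bonds around the metal look like at that stage? Where does O5 sit at the end, and does H7b lose all contact with Fe7? What does the passage cost, and on which side does the energy balance lie?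

No bond lengths are given for the start and the end, as too few were checked. C6-H7b is 1.68 Å in the transition state, while Fe7-H7b stands at 1.65 Å at the saddle point. O5···H1 stands at 1.87 Å at the transition state, and N1-H1 is 1.03 Å in the transition structure. At the transition state O5-C6 is 1.25 Å. Fe7-H7a is 1.54 Å in the transition state, and Fe7-N1 measures 2.07 Å in the transition state. At the transition state Fe7-P2 reads 2.20 Å. The step ends at an ion pair, in which O5 is held by H1 on N1. At the end H7b still bridges to Fe7, although the drawing gives no bond.

OrbMol v2 was fitted to ωB97M-V/def2-TZVPD, and a small network trained at that level on similar steps corrected the electronic energies. Zero-point energy is left out of the electronic energies, while a hydrogen moves in this step. The measure is gas-phase electronic energy, from the starting minimum. The path from the complex to the ion pair passes through a saddle point 7.1 kcal/mol above the start. The barrier starts from a single arrangement and conformer of the partners, and a lower one is not ruled out. The same profile carries a barrier that comes to 8.1 kcal/mol for the way back. The step ends 1.0 kcal/mol below its start.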